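In `C[C:7]([C:6]#N)=[C:8](N)[NH2:2]>>C[C:7]#[C:8]N.N#[C:6][NH2:2]` the bonds C7-C6 and C8-N2 have to break and the bond N2-C6 has to form. A carbon-nitrogen bond forms, a carbon-carbon bond breaks, a carbon-nitrogen bond breaks and a carbon-carbon double bond becomes a triple bond: this pattern the step shares with the other members of its class, steps that start from one molecule, all from a public data set, all recomputed at one level. Of a structure only the changing bonds, and which of them have an atom in common, decide on membership; 10 non-hydrogen atoms is the largest member's size. The single reactant, `C[C:7]([C:6]#N)=[C:8](N)[NH2:2]`, is an open-chain alkene whose double bond joins C7 and C8. C7 bears a methyl group and a cyano group; the carbon of that cyano group is C6, triply bonded to its nitrogen. C8 bears two amino groups, and the nitrogen of one of them is N2, which carries two hydrogens. Along the chain N2, C8, C7, C6 the two end atoms lie three bonds apart, and as drawn they share no bond. The new bond N2-C6 joins these ends, C7-C6 breaks and C8-N2 breaks, all in the same step. At the saddle point N2, C6, C7 and C8 form a ring of four atoms. One molecule gives two: `C[C:7]#[C:8]N` and `N#[C:6][NH2:2]`. In the alkyne, C8-C7 rises to a triple bond, C7 now bears the methyl group alone and C8 a single amino group. In cyanamide, the nitrile carbon C6 now bears N2 as an amino group. The two barriers are taken from the minimum at the reactant end of the path; one level serves throughout, B3LYP-D3(BJ)/def2-SVP, for geometries and harmonic frequencies too; free energies are for an ideal gas at 1 atm, 298.15 K; in this class one molecule passes through the saddle point. A Gibbs free energy of activation adds to the electronic barrier the changes in zero-point energy, thermal enthalpy and, times minus the temperature, entropy. In electronic energy the barrier is 93.6 kcal/mol, in free energy 89.7 kcal/mol: this step's correction comes to -3.9 kcal/mol. A lone molecule gives up neither its translation nor much of its rotation on the way up, so the entropy term stays small: -1.0 kcal/mol. 50 steps of the class are counted: their median correction is -2.6 kcal/mol, and four of five run from -4.0 kcal/mol to -1.3 kcal/mol; this step's correction lies inside that range. An estimate for a further step of the class: its electronic barrier with 2.6 kcal/mol taken off, give or take 1.4 kcal/mol; at least four counted steps in five bear that out. Tried on this step: 93.6 kcal/mol with 2.6 kcal/mol taken off comes to 91.0 kcal/mol; the calculation gives 89.7 kcal/mol: 1.3 kcal/mol off, inside the margin.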